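How high is the barrier when the rings of these molecules turn against each other? Let us go to the drawings before any energy. The molecule called case A is `[cH:1]1c(c[cH:6][c:5]([c:12]1-[c:8]1[c:13](ccc[cH:9]1)[F:4])[NH:11][C:2](=O)c1oc(cc1)C#N)N1CCN(CC1)C`, and its moving bond is C12-C8. The molecule called case B is `S(c1c[cH:19][c:18](-[c:16]2[cH:15]c(-c3c4c(nnc3)n(cn4)CC)cc[c:14]2F)[c:20](c1)[O:21]CC)(CC)(=O)=O`, and its moving bond is C18-C16.

Look first at what is alike. Each moving bond joins benzene rings, each has a fluorine on a ring carbon beside it, and each ring keeps a hydrogen-bearing carbon on its other side of the bond. Now look at what differs. Case A puts an amide nitrogen beside its bond, on the ring opposite the fluorine, and that amide runs on through a carbonyl to a furan ring with a nitrile on it. Case B puts an ethoxy group in that place.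

The step, each time, is a biaryl-type turn through the plane. Start and end carry the same bonds and the same drawing. Behind both energies and geometries stands the neural network potential OrbMol v2. Read the atoms around the axis first, then let the rings pass each other in your mind.

For case A, begin with the labels. Around C12-C8 of case A, C1 bears a hydrogen, C5 bears a nitrogen substituent, C9 bears a hydrogen and C13 bears a fluorine. When the rings come into line, each edge finds a partner. At the top C5 of case A faces C9 and C1 faces C13. The angle between the two ring planes of case A goes from about 70° at the outset to 3° at the top and to about 60° at the finish. The torsion C5-C12-C8-C13 of case A measures 177° at the top. Now follow the atoms on each edge. H11 is the hydrogen on the amide nitrogen N11, and H9 belongs to the other ring. Where C5 of case A passes C9, H11···H9 closes to 2.10 Å at the top. F4 sits on the ring of C8, and H1 on the ring of C12. On the edge where C1 of case A faces C13, the closest contact at the top is H1···F4 at 1.92 Å. The angle C1-C12-C8 of case A goes from 119° at the outset to 119° at the top and to 120° at the finish. The group joined through C5-N11 of case A turns as well. The furan travels with it.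

Now the energy. Gas-phase electronic energy is meant, measured from the starting form. The computed path gives a climb of 12.5 kcal/mol to the saddle point for case A. A single starting conformer stands behind each barrier. Counted from the start, the final form of case A is 1.0 kcal/mol higher. That leaves a return barrier of case A of 11.5 kcal/mol.

Case B has other surroundings: an imidazole ring bearing an ethyl group, fused to a pyridazine ring, hangs on the ring of C16, and an ethyl sulfonyl group sits on the ring of C18, opposite the moving bond. Next to the axis of case B, C14 bears a fluorine, C15 bears a hydrogen, C20 bears an ether oxygen and C19 bears a hydrogen. In the flat form of case B C20 lines up with C15, and C19 with C14. The twist of one ring against the other of case B is about 50° at the outset, 1° at the top and about 55° at the finish. O21 is the ethoxy oxygen, and H15 is the hydrogen of C15. At the top, where C20 of case B meets C15, O21···H15 is down to 1.94 Å. This path has a saddle point 7.2 kcal/mol above the start for case B. End minus start of case B comes to 0.2 kcal/mol, and the two count as level.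

Set the cases side by side. The barrier of case A is 5.3 kcal/mol higher than that of case B. Keep both drawings in view as you read that gap. The molecules differ in more than the groups beside the axis. The piperazine ring and the furan belong to case A alone; the fused rings and the sulfonyl group belong to case B alone. The potential approximates ωB97M-V with def2-TZVPD. Read the figures with the drawing at hand. One saddle point was found in each molecule, and more may exist.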